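`[CH2:8]=[N+:3]=[N-:2].C[C:5]#[C:1]c1cccnc1`

Five atoms make up the ring of the reacting atoms at the saddle point: C8, N3, N2, C1 and C5. I write the step out now, and the step as drawn is `[CH2:8]=[N+:3]=[N-:2].C[C:5]#[C:1]c1cccnc1>>C[C:5]1=[C:1](c2cccnc2)[N:2]=[N:3][CH2:8]1`. As drawn, from left to right, this step is a 1,3-dipolar cycloaddition of a diazo compound to an alkyne.

I read the structures. On the left, C8 is the methylene end of the diazo compound, and it is bonded to N3. N2 is the terminal nitrogen. In the alkyne, C5 carries the methyl group and C1 carries the pyridine ring. Two bonds form: C8-C5 and N2-C1. C8-N3 drops to a single bond. C5-C1 is drawn triple on the left and double on the right. The product is a five-membered ring of C8, C5, C1, N2 and N3.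

Now the geometry. I take the saddle point and the minima on both sides as optimised at B3LYP-D3(BJ)/def2-SVP. Every other level here is a single point on those structures. How high is the barrier at the geometry's own level? What do the two single points give? What does each level give for the reaction energy? How far does each single point stand from the geometry's own level?

My bookkeeping is simple: energies are given in electronic energy at B3LYP-D3(BJ)/def2-SVP in the gas phase and a barrier is counted from the separated molecules, unless something else is named.

I start from the optimised structures themselves, with a barrier that comes to 15.3 kcal/mol in electronic energy above the separated molecules at B3LYP-D3(BJ)/def2-SVP in the gas phase. The first single point brings a barrier that comes to 19.6 kcal/mol in electronic energy above the separated molecules at B3LYP/6-31G(d)//B3LYP-D3(BJ)/def2-SVP in the gas phase. The second single point brings a barrier that comes to 20.4 kcal/mol in electronic energy above the separated molecules at M06-2X/def2-TZVP//B3LYP-D3(BJ)/def2-SVP in the gas phase.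

Now the whole step, from the two molecules on the left to the ring on the right. The optimised structures have a reaction energy that comes to -52.8 kcal/mol in electronic energy between the separate, relaxed molecules of the two sides at B3LYP-D3(BJ)/def2-SVP in the gas phase. The first single point has a reaction energy that comes to -50.0 kcal/mol in electronic energy between the separate, relaxed molecules of the two sides at B3LYP/6-31G(d)//B3LYP-D3(BJ)/def2-SVP in the gas phase. The second single point has a reaction energy that comes to -50.3 kcal/mol in electronic energy between the separate, relaxed molecules of the two sides at M06-2X/def2-TZVP//B3LYP-D3(BJ)/def2-SVP in the gas phase.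

Last, I set each single point against the geometry's own level. With B3LYP-D3(BJ)/def2-SVP as the reference, B3LYP/6-31G(d)//B3LYP-D3(BJ)/def2-SVP gives a barrier, counted from the separated molecules, that is 4.3 kcal/mol higher, in electronic energy in the gas phase. The second single point is next: with B3LYP-D3(BJ)/def2-SVP as the reference, M06-2X/def2-TZVP//B3LYP-D3(BJ)/def2-SVP gives a barrier, counted from the separated molecules, that is 5.1 kcal/mol higher, in electronic energy in the gas phase.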